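Question: for the exo approach in `CCS/[CH:7]=[CH:2]/[CH:1]=[CH2:8].O=C1OC(=O)[CH:5]=[CH:3]1>>CCS[C@H:7]1[CH:2]=[CH:1][CH2:8][C@@H:3]2C(=O)OC(=O)[C@H:5]12`, how high is the barrier, how long are the two new bonds at the saddle point, and where on the path does that saddle point lie?

On seeing the structures, the forecaster thought of a cycloaddition in which both new bonds would close through one transition state. The forecaster reasoned that the sulfur lone pair on the ethylthio group should push electron density into the four-carbon chain, and that this push should be felt above all at the far end, C8. The forecaster judged that the two carbonyl groups of the anhydride should make C3 and C5 ready to accept electrons, and that the two carbons should be roughly alike. From this pairing the forecaster expected a quick reaction, and it reasoned that the sulfur group should bring the barrier down further. The forecaster assumed as well that functionals with a dispersion correction would give compressed barriers for a reaction of this kind. For the geometry, the forecaster argued that the uneven chain should give an uneven saddle point, so that C8-C3 would be the tighter contact and C7-C5 the wider one. The forecaster thought that the ethylthio group next to C7 should hold C7-C5 back further. Finally, the forecaster pictured a saddle point that would be reached while the new bonds were still weak, so it should lie toward the reactant side.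

Now the structures themselves. To fix the names, partner A is `[CH2:8]=[CH:1]/[CH:2]=[CH:7]/SCC`, which bears C1, C2, C7 and C8, and partner B is `O=C1[CH:3]=[CH:5]C(=O)O1`, which bears C3 and C5. As drawn, C8-C3 forms and C7-C5 forms. Within the chain, C1-C2 rises to a double bond, while C8-C1 drops to a single bond and C2-C7 drops to a single bond. In the anhydride, C3-C5 drops to a single bond. The reacting atoms form a ring of six atoms at the transition state, and the approach treated is exo. The product as drawn carries a new six-membered carbon ring fused to the five-membered anhydride ring, with the ethylthio group on C7.

The geometry comes next. The optimised saddle point has a single imaginary frequency of 469i cm-1, and in that motion C8-C3 makes up 85% of the stretching of the two forming bonds in the imaginary mode. The contact at the unsubstituted end of the chain is C8-C3 at 2.03 Å at the transition state. On this length, the forecast of 2.12 Å for C8-C3 came out 0.09 Å too long, which counts as a hit. The contact at the sulfur-bearing carbon is C7-C5 at 2.55 Å. The forecast of 2.50 Å for C7-C5 came out 0.05 Å too short, which counts as a hit. At the far end of the path the calculation finds C8-C3 at 1.54 Å at the product end of the path and C7-C5 at 1.53 Å.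

How far have the bonds come at that point? One convention is needed: by bond order is meant the Wiberg bond order in the IAO basis, by charge the IAO charge, at B3LYP-D3(BJ)/def2-SVP. Of the two new bonds, the bond order of C7-C5 at the transition state, 0.23, is smaller than that of C8-C3, 0.48. Measured against the product, C8-C3 has covered 49% of the way to its product bond order at the transition state, and C7-C5 has covered 22% of the way to its product bond order. The four bonds that only change their order stand at C1-C2 with a bond order of 1.43, C8-C1 with a bond order of 1.38 and C2-C7 with a bond order of 1.45 in partner A. In partner B the calculation has C3-C5 with a bond order of 1.36. Over both new bonds, the two forming bonds have made 35% of their change in bond order on average. Regarding the place of the saddle point on the path, the blind forecast that the transition state would be early holds: the saddle point is early.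

The frontier orbitals bear on the pairing of the two partners: the gap from the HOMO of partner A to the LUMO of partner B at B3LYP-D3(BJ)/def2-SVP, 2.3 eV, is smaller than the gap from the HOMO of partner B to the LUMO of partner A at B3LYP-D3(BJ)/def2-SVP, 7.3 eV.

The energies remain. Throughout what follows, energies are given in electronic energy at PBE0-D3(BJ)/def2-TZVP//B3LYP-D3(BJ)/def2-SVP in the gas phase, unless something else is named, and a barrier is counted from the separated molecules. Splitting the climb into its parts, the 18.4 kcal/mol of electronic energy to distort partner A, the 11.6 kcal/mol of electronic energy to distort partner B and the electronic interaction energy of -26.0 kcal/mol between them add up to the barrier of 4.0 kcal/mol in electronic energy above the separated molecules at B3LYP-D3(BJ)/def2-SVP in the gas phase. The whole step ends with a -46.5 kcal/mol reaction energy in electronic energy between the separate, relaxed molecules of the two sides at PBE0-D3(BJ)/def2-TZVP//B3LYP-D3(BJ)/def2-SVP in the gas phase. With a continuum of solvent around the molecules, going from the gas phase to the SMD (solvation model based on density) continuum model of toluene at B3LYP-D3(BJ)/def2-SVP, in electronic energy, moves the barrier, counted from the separated molecules, by 0.9 kcal/mol, which counts as about the same. The choice of functional and basis set is the last thing to look at before the answer: keeping the structures of the saddle point and of the minima on both sides as B3LYP-D3(BJ)/def2-SVP gave them, the barrier in electronic energy above the separated molecules in the gas phase is 4.0 kcal/mol at B3LYP-D3(BJ)/def2-SVP, 4.1 kcal/mol at B3LYP-D3(BJ)/6-31G(d), 8.5 kcal/mol at B3LYP-D3(BJ)/def2-TZVP, 13.0 kcal/mol at ωB97M-V/def2-TZVP and 5.8 kcal/mol at PBE0-D3(BJ)/def2-TZVP. For the height of the barrier, the blind forecast of 10.5 kcal/mol for the barrier in electronic energy above the separated molecules at PBE0-D3(BJ)/def2-TZVP//B3LYP-D3(BJ)/def2-SVP in the gas phase came out 4.7 kcal/mol too high.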